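A: Start with what is drawn. The ring in `CC[C:1]1=[CH:5][C:9](=O)[C@@H:7]1F` has four atoms: C1, C5, C9 and C7. C1 carries the ethyl group and is double-bonded to C5, which bears one hydrogen. C9 is the carbonyl carbon. C7 stands between C9 and C1 and carries fluorine and hydrogen.

B: Which bonds change?

A: C9-C7 breaks, and the ring opens. C9-C5 rises to a double bond, C1-C7 rises to a double bond, and C5-C1 drops to a single bond. C9 ends up as a ketene carbon, and C7 ends up as the fluorine-bearing end of an alkene.

B: Those bonds are the same on both routes. Where is the fork?

A: In the alkene that results. The Z-alkene path is `CC[C:1]1=[CH:5][C:9](=O)[C@@H:7]1F>>CC/[C:1]([CH:5]=[C:9]=O)=[CH:7]/F`, ending in `CC/C(C=C=O)=C/F`. The E-alkene path is `CC[C:1]1=[CH:5][C:9](=O)[C@H:7]1F>>CC/[C:1]([CH:5]=[C:9]=O)=[CH:7]\F`, ending in `CC/[C:1]([CH:5]=[C:9]=O)=[CH:7]\F`. It starts from `CC[C:1]1=[CH:5][C:9](=O)[C@H:7]1F`, the same skeleton drawn with the opposite configuration at C7. The two reactant drawings are mirror images, and either enantiomer can take either path.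

B: What would one expect from the structures alone?

A: The forecaster pictured C7 turning as the ring unfolds. It reasoned that one substituent on C7 would swing inward toward C9, while the other would swing outward toward the ethyl group. In the forecaster's view, fluorine swinging inward would lead to the Z-alkene path, and fluorine swinging outward would lead to the E-alkene path.

B: What would decide between the two?

A: The forecaster reasoned that electronic effects would decide. It argued that an outward fluorine could feed lone-pair density into the antibonding orbital of the stretched C9-C7 bond. It expected that an inward fluorine would meet a repulsive four-electron interaction with the ends of the opening ring. It thought that hydrogen would take the inward place at no cost.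

B: And the ethyl group on C1?

A: The forecaster judged that fluorine beside the ethyl group would add a small penalty on the E-alkene path, and it reasoned that the orbital effect would outweigh this. The forecaster judged that the E-alkene path would have the lower barrier, and it guessed a definite size for the gap. What follows is electronic energy at ωB97M-V/def2-TZVP on geometries from B3LYP-D3(BJ)/def2-SVP in the gas phase wherever nothing else is named, with each barrier counted from the reactant at its lowest located minimum. For the direction, the blind forecast that the E-alkene path would have the lower barrier holds: the barrier in electronic energy above the reactant at its lowest located minimum at ωB97M-V/def2-TZVP//B3LYP-D3(BJ)/def2-SVP in the gas phase on the E-alkene path, 26.0 kcal/mol, is lower than that on the Z-alkene path, 38.5 kcal/mol. The blind forecast of 7.0 kcal/mol for the gap by which the E-alkene path would lie below the other, both barriers taken in electronic energy above the reactant at its lowest located minimum at ωB97M-V/def2-TZVP//B3LYP-D3(BJ)/def2-SVP in the gas phase, came out 5.5 kcal/mol too small.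

B: How do the two transition states stand against each other?

A: In the calculation, the barrier in electronic energy above the reactant at its lowest located minimum at ωB97M-V/def2-TZVP//B3LYP-D3(BJ)/def2-SVP in the gas phase of the Z-alkene path lies 12.5 kcal/mol above that of the E-alkene path. The E-alkene path is favoured over the Z-alkene path, of the paths computed.

B: Where on the path do they stand?

A: Charges are IAO charges and bond orders are Wiberg bond orders in the IAO basis, at B3LYP-D3(BJ)/def2-SVP. As for their position, the transition state is central in both paths.

B: Then look at the two ends of the breaking bond. What do the atoms carry?

A: At the ketene end, the charge on C9 at the E-alkene transition state, 0.37 e, is more negative than that at the Z-alkene transition state, 0.40 e. At the fluorine-bearing end, the charge on C7 at the E-alkene transition state, 0.05 e, and that at the Z-alkene transition state, 0.04 e, are about the same.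

B: And the two products, measured against the ring?

A: The reaction energy in electronic energy between the separate, relaxed molecules of the two sides at ωB97M-V/def2-TZVP//B3LYP-D3(BJ)/def2-SVP in the gas phase on the E-alkene path, 0.1 kcal/mol, and that on the Z-alkene path, -0.8 kcal/mol, are about the same.

B: What do the barriers look like at the level used for the geometries?

A: There the calculation has it that the barrier in electronic energy above the reactant at its lowest located minimum at B3LYP-D3(BJ)/def2-SVP in the gas phase on the E-alkene path, 22.5 kcal/mol, is lower than that on the Z-alkene path, 35.0 kcal/mol.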